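`C[C@:1]12[C@@H](C(F)(F)F)[C@H](C=O)[C@H:3]([N:6]=[N:7]1)[N:9]=[N:2]2>>C[C:1]1=[N:7][N:6]=[CH:3][C@@H](C=O)[C@@H]1C(F)(F)F.[N:9]#[N:2]`

`CC[C@@H]1[C@@H](C=O)[C@H:3]2[N:6]=[N:7][C@:1]1(C)[N:2]=[N:9]2>>CC[C@@H]1[C@@H](C=O)[CH:3]=[N:6][N:7]=[C:1]1C.[N:9]#[N:2]`

The two reactions shown share their class: either one, taken from left to right as drawn, is a retro-Diels-Alder loss of dinitrogen from the bridged adduct of an azine and an alkene or allene.

One group on one ring carbon is the single change between the two structures: the trifluoromethyl member has a trifluoromethyl group there, and the ethyl member has an ethyl group.

On the left of each reaction stands one bridged molecule. Its two bridgehead carbons, C1 and C3, are joined by three bridges of two atoms each. N7 and N6 make one bridge, with N7 on C1 and N6 on C3. N2 and N9 make another, with N2 on C1 and N9 on C3. Each of these two nitrogen bridges is drawn with a nitrogen-nitrogen double bond. Two ring carbons make the remaining bridge.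

On the right of each reaction stand two molecules: a six-membered ring with two neighbouring nitrogens in it, and dinitrogen.

The bond changes are the same for both members. C1-N2 breaks and N9-C3 breaks, which frees N2 and N9 as dinitrogen, and N2-N9 rises to a triple bond. C1-N7 rises to a double bond, C3-N6 rises to a double bond, and N6-N7 drops to a single bond. The ring on the right runs through C1, N7, N6 and C3 and closes through the two carbons of the remaining bridge.

The changed group sits on the bridge carbon bonded to C1, so it stands next to an atom whose bonds change. On the right-hand side it keeps that place, on the ring carbon next to C1, and C1 now carries the double bond to N7.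

Two reaction energies within 1.0 kcal/mol of each other are too close to call; otherwise the more negative one is named as the lower; the four reaction energies are electronic energies, computed for the gas phase; one definition serves both members: right-hand side less left-hand side, taken between the separate, relaxed molecules of the two sides; structures are not part of the comparison: reactants and products are those optimised at B3LYP-D3(BJ)/def2-SVP for both levels.

At B3LYP/def2-SVP the reaction energy of the trifluoromethyl member is -40.1 kcal/mol and that of the ethyl member -38.1 kcal/mol: a difference of 2.0 kcal/mol, and the trifluoromethyl member lies lower.

The trifluoromethyl member's reaction energy at B3LYP-D3(BJ)/def2-SVP amounts to -34.7 kcal/mol, the ethyl member's to -32.7 kcal/mol; the difference comes to 2.0 kcal/mol, and the lower value belongs to the trifluoromethyl member.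

On paper, the ethyl member's reaction forwards and the trifluoromethyl member's backwards add up to an exchange, whose energy is the ethyl member's reaction energy less the trifluoromethyl member's.

On going from B3LYP/def2-SVP to B3LYP-D3(BJ)/def2-SVP the reaction energy of the trifluoromethyl member shifts by +5.4 kcal/mol, the one of the ethyl member by +5.4 kcal/mol: the difference stays at +2.0 kcal/mol, the same to the tenth.

For this class the count runs over 416 pairs, which draw on 385 reactions: 0.3 kcal/mol is the median size of a difference's change, 5.3 kcal/mol that of a reaction energy's shift; in eight pairs out of ten the change is 0.6 kcal/mol or less; of 199 pairs with a lower member at B3LYP/def2-SVP, that member is still the lower at B3LYP-D3(BJ)/def2-SVP in 170, the other one in none, and the call is too close in 29; this pair is one of the pairs counted for the class.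

Given a further pair from this class, estimate the difference at B3LYP-D3(BJ)/def2-SVP by the one at B3LYP/def2-SVP; eight times out of ten the two lie within 0.6 kcal/mol; the ranking is kept in 170 of 199 ranked pairs; for a single reaction energy the median shift is 5.3 kcal/mol: at least twice a difference's 0.3 kcal/mol; the counts compare one setting with the other and give no verdict on either level.

The rule holds exactly here: the difference is the same to the tenth at both settings; at B3LYP/def2-SVP as at B3LYP-D3(BJ)/def2-SVP, the lower reaction energy belongs to the trifluoromethyl member.

How often such an estimate holds was counted on some computed cases of the class; for further cases it may hold less often.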